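What can be said before any energy is known? Only what the drawing shows: `ClC=[C:1]=[O:3].O=[C:7]=[CH:9]Br>>O=[C:7]1[O:3]/[C:1](=C\Cl)[C@@H:9]1Br`. On the left, C1 carries O3 by a double bond and is bonded to a carbon bearing chlorine and one hydrogen. C7 carries an oxygen of its own, and its neighbour C9 bears bromine and one hydrogen. The chlorine stands on the carbon next to C1, and the bromine stands on C9 itself.

The step drawn here, read from left to right, is a [2+2] cycloaddition of two ketenes to a 4-alkylidene beta-lactone (the diketene type).

Two bonds form, C9-C1 and C7-O3. C9-C7 drops to a single bond, and C1-O3 drops to a single bond. The product has a four-membered ring of C7, O3, C1 and C9, with the chlorine-bearing carbon doubly bonded to C1 outside that ring.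

All of this is bookkeeping, and it gives no height. What has to be known? How high does the saddle point lie over the two separate molecules, how much energy lies between the two sides, and how far does each number differ from level to level? The saddle point and the minima on both sides were optimised at B3LYP-D3(BJ)/def2-SVP, and every other level named below is a single point on those structures.

Energies are given in electronic energy at B3LYP-D3(BJ)/def2-SVP in the gas phase, unless something else is named, and a barrier is counted from the separated molecules.

The starting figure for the step is an 11.2 kcal/mol barrier in electronic energy above the separated molecules at B3LYP-D3(BJ)/def2-SVP in the gas phase. Alongside stands a -36.0 kcal/mol reaction energy in electronic energy between the separate, relaxed molecules of the two sides at B3LYP-D3(BJ)/def2-SVP in the gas phase.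

Is that figure tied to the method? The first test keeps the basis set of the geometry. The calculation gives a 9.1 kcal/mol barrier in electronic energy above the separated molecules at PBE0-D3(BJ)/def2-SVP//B3LYP-D3(BJ)/def2-SVP in the gas phase. Next comes a -43.6 kcal/mol reaction energy in electronic energy between the separate, relaxed molecules of the two sides at PBE0-D3(BJ)/def2-SVP//B3LYP-D3(BJ)/def2-SVP in the gas phase. Set against B3LYP-D3(BJ)/def2-SVP, PBE0-D3(BJ)/def2-SVP//B3LYP-D3(BJ)/def2-SVP lowers the barrier, counted from the separated molecules, by 2.1 kcal/mol, both in electronic energy in the gas phase.

And if the functional stays while the basis set changes? The saddle point now carries an 8.3 kcal/mol barrier in electronic energy above the separated molecules at PBE0-D3(BJ)/def2-TZVP//B3LYP-D3(BJ)/def2-SVP in the gas phase. With it goes a -39.7 kcal/mol reaction energy in electronic energy between the separate, relaxed molecules of the two sides at PBE0-D3(BJ)/def2-TZVP//B3LYP-D3(BJ)/def2-SVP in the gas phase. Set against B3LYP-D3(BJ)/def2-SVP, PBE0-D3(BJ)/def2-TZVP//B3LYP-D3(BJ)/def2-SVP lowers the barrier, counted from the separated molecules, by 2.9 kcal/mol, both in electronic energy in the gas phase.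

Three levels remain, each with the basis set of the last one. The saddle point now carries a 13.5 kcal/mol barrier in electronic energy above the separated molecules at M06-2X/def2-TZVP//B3LYP-D3(BJ)/def2-SVP in the gas phase. Alongside stands a -34.9 kcal/mol reaction energy in electronic energy between the separate, relaxed molecules of the two sides at M06-2X/def2-TZVP//B3LYP-D3(BJ)/def2-SVP in the gas phase. Set against B3LYP-D3(BJ)/def2-SVP, M06-2X/def2-TZVP//B3LYP-D3(BJ)/def2-SVP raises the barrier, counted from the separated molecules, by 2.3 kcal/mol, both in electronic energy in the gas phase.

What does the next level give for the same structures? The climb comes out as a 14.6 kcal/mol barrier in electronic energy above the separated molecules at ωB97X-D/def2-TZVP//B3LYP-D3(BJ)/def2-SVP in the gas phase. Next comes a -34.9 kcal/mol reaction energy in electronic energy between the separate, relaxed molecules of the two sides at ωB97X-D/def2-TZVP//B3LYP-D3(BJ)/def2-SVP in the gas phase. Set against B3LYP-D3(BJ)/def2-SVP, ωB97X-D/def2-TZVP//B3LYP-D3(BJ)/def2-SVP raises the barrier, counted from the separated molecules, by 3.5 kcal/mol, both in electronic energy in the gas phase.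

What of the last level? The climb comes out as a 13.5 kcal/mol barrier in electronic energy above the separated molecules at ωB97M-V/def2-TZVP//B3LYP-D3(BJ)/def2-SVP in the gas phase. With it goes a -36.1 kcal/mol reaction energy in electronic energy between the separate, relaxed molecules of the two sides at ωB97M-V/def2-TZVP//B3LYP-D3(BJ)/def2-SVP in the gas phase. Set against B3LYP-D3(BJ)/def2-SVP, ωB97M-V/def2-TZVP//B3LYP-D3(BJ)/def2-SVP raises the barrier, counted from the separated molecules, by 2.4 kcal/mol, both in electronic energy in the gas phase.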